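`C[N+:6](C)(C)[N-:1][C:9](=[O:7])[c:2]1cccc([N+](=O)[O-])c1`

On N6 sit three methyl groups, and N6 carries a formal positive charge. N1, next to it, carries a formal negative charge and is bonded to the carbonyl carbon C9. C9 bears O7 and the aryl ring, joined through C2, and that ring has a nitro group meta to C2. The step as drawn is `C[N+:6](C)(C)[N-:1][C:9](=[O:7])[c:2]1cccc([N+](=O)[O-])c1>>C[N:6](C)C.O=[N+]([O-])c1ccc[c:2]([N:1]=[C:9]=[O:7])c1`. The step drawn here, read from left to right, is a Curtius-type rearrangement of an N-acyl aminimide, the carbon group passing from the acyl carbon to nitrogen as the tertiary amine leaves. C2-N1 forms, C2-C9 breaks, N1-N6 breaks and C9-N1 gains double-bond character. The products are an aryl isocyanate and a neutral tertiary amine.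

From these structures one would expect the neutral amine to be a good leaving group, and that should keep the barrier in check. The forecaster reasoned that the meta nitro group should make the ring a poorer migrator and push the barrier up somewhat. The forecaster pictured a gas-phase zwitterion as destabilised against neutral closed-shell products. The isocyanate was expected to be a very stable cumulene, and the reaction should therefore be strongly downhill in electronic energy.

For the numbers that follow, barriers are counted from the reactant at its lowest located minimum; unless something else is named they are given in electronic energy, in the gas phase, at ωB97M-V/def2-TZVP//B3LYP-D3(BJ)/def2-SVP. The calculation arrives at a barrier in electronic energy above the reactant at its lowest located minimum at ωB97M-V/def2-TZVP//B3LYP-D3(BJ)/def2-SVP in the gas phase that comes to 41.5 kcal/mol. On the height of this saddle point, the blind forecast of 32.0 kcal/mol for the barrier in electronic energy above the reactant at its lowest located minimum at ωB97M-V/def2-TZVP//B3LYP-D3(BJ)/def2-SVP in the gas phase came out 9.5 kcal/mol too low.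

Other kinds of energy attach other numbers to the same saddle point. With zero-point energy the series continues at a barrier in electronic energy with zero-point energy above the reactant at its lowest located minimum at ωB97M-V/def2-TZVP//B3LYP-D3(BJ)/def2-SVP in the gas phase that comes to 37.4 kcal/mol. The next entry is a barrier in enthalpy above the reactant at its lowest located minimum at ωB97M-V/def2-TZVP//B3LYP-D3(BJ)/def2-SVP in the gas phase that comes to 38.3 kcal/mol. The harmonic treatment then yields a barrier in free energy (harmonic, 1 atm) above the reactant at its lowest located minimum at ωB97M-V/def2-TZVP//B3LYP-D3(BJ)/def2-SVP in the gas phase that comes to 35.5 kcal/mol. With low modes after Grimme the figure becomes a barrier in free energy (low modes after Grimme, 1 atm) above the reactant at its lowest located minimum at ωB97M-V/def2-TZVP//B3LYP-D3(BJ)/def2-SVP in the gas phase that comes to 36.1 kcal/mol. The standard state of a free energy for dissolved species is the reference concentration at which each species is taken to be present. On that footing the harmonic treatment yields a barrier in free energy (harmonic, 1 M) above the reactant at its lowest located minimum at ωB97M-V/def2-TZVP//B3LYP-D3(BJ)/def2-SVP in the gas phase that comes to 35.5 kcal/mol. The treatment after Grimme yields a barrier in free energy (low modes after Grimme, 1 M) above the reactant at its lowest located minimum at ωB97M-V/def2-TZVP//B3LYP-D3(BJ)/def2-SVP in the gas phase that comes to 36.1 kcal/mol.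

The functional and basis set can be varied while the geometries stay fixed. Across the series, the barrier in electronic energy above the reactant at its lowest located minimum in the gas phase, always with the saddle point and the minima on both sides as optimised at B3LYP-D3(BJ)/def2-SVP, comes to 38.0 kcal/mol at B3LYP-D3(BJ)/def2-SVP, 38.4 kcal/mol at PBE0-D3(BJ)/def2-TZVP, 43.3 kcal/mol at ωB97X-D/def2-SVP, 39.7 kcal/mol at ωB97X-D/def2-TZVP and 41.5 kcal/mol at ωB97M-V/def2-TZVP. Taken singly, set against B3LYP-D3(BJ)/def2-SVP, PBE0-D3(BJ)/def2-TZVP//B3LYP-D3(BJ)/def2-SVP moves the barrier, counted from the reactant at its lowest located minimum, by 0.4 kcal/mol, which counts as about the same, both in electronic energy in the gas phase. Next, set against B3LYP-D3(BJ)/def2-SVP, ωB97X-D/def2-SVP//B3LYP-D3(BJ)/def2-SVP raises the barrier, counted from the reactant at its lowest located minimum, by 5.3 kcal/mol, both in electronic energy in the gas phase. Finally, set against B3LYP-D3(BJ)/def2-SVP, ωB97X-D/def2-TZVP//B3LYP-D3(BJ)/def2-SVP raises the barrier, counted from the reactant at its lowest located minimum, by 1.7 kcal/mol, both in electronic energy in the gas phase.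

The path ends in the products. The two ends give a reaction energy in electronic energy between the minima at the two ends of the path at B3LYP-D3(BJ)/def2-SVP in the gas phase that comes to -26.2 kcal/mol. They also give a reaction energy in electronic energy between the minima at the two ends of the path at ωB97M-V/def2-TZVP//B3LYP-D3(BJ)/def2-SVP in the gas phase that comes to -20.8 kcal/mol. The separated molecules give a reaction energy in electronic energy between the separate, relaxed molecules of the two sides at ωB97M-V/def2-TZVP//B3LYP-D3(BJ)/def2-SVP in the gas phase that comes to -12.1 kcal/mol. The blind forecast of -30.0 kcal/mol for the reaction energy in electronic energy between the separate, relaxed molecules of the two sides at ωB97M-V/def2-TZVP//B3LYP-D3(BJ)/def2-SVP in the gas phase came out 17.9 kcal/mol too low.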